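I take the drawing as it stands: `CC(C)c1cc[n:5]cc1.C=C[CH2:1][Br:9]>>C=C[CH2:1][n+:5]1ccc(C(C)C)cc1.[Br-:9]`. N5 is a ring nitrogen with nothing on it beyond its two ring carbons. An isopropyl group sits on the ring carbon across from N5. C1 is a methylene carbon. It carries Br9 on one side and a vinyl group on the other. I commit to the bonds now. N5-C1 forms. C1-Br9 breaks. Two neutral molecules go in, and a cation and a bromide anion come out. The step drawn here, read from left to right, is a Menshutkin-type alkylation of an azine at nitrogen by an alkyl halide.

What should the climb cost? The forecaster expected the vinyl group beside C1 to bring the barrier down. It reasoned that bromide would be a good leaving group. The forecaster thought the isopropyl group would make N5 somewhat more nucleophilic. From the structures one would then expect a barrier a bit below the usual range for activated primary halides.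

And the end of the path? The forecaster reasoned that a strong new carbon-nitrogen bond would replace a weak carbon-bromine bond. It assumed the polar medium would strongly stabilise both ions. It expected a reaction that runs moderately downhill.

Now I want the height of the climb. Unless something else is named, an energy here is an electronic energy at ωB97M-V/def2-TZVP on geometries from B3LYP-D3(BJ)/ma-def2-SVP (with p functions on hydrogen) in a conductor-like polarizable continuum model of acetonitrile, and a barrier is counted from the separated molecules; the geometries were optimised in that medium too. I start from the bare electronic energy, and the calculation gives a barrier of 13.2 kcal/mol in electronic energy above the separated molecules at ωB97M-V/def2-TZVP//B3LYP-D3(BJ)/ma-def2-SVP (with p functions on hydrogen) in a conductor-like polarizable continuum model of acetonitrile. The blind forecast of 17.0 kcal/mol for the barrier in electronic energy above the separated molecules at ωB97M-V/def2-TZVP//B3LYP-D3(BJ)/ma-def2-SVP (with p functions on hydrogen) in a conductor-like polarizable continuum model of acetonitrile was 3.8 kcal/mol too high.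

I go through the kinds of energy one at a time. Zero-point energy is the vibrational energy that a molecule keeps even in its lowest state. With that term I write down a barrier of 13.5 kcal/mol in electronic energy with zero-point energy above the separated molecules at ωB97M-V/def2-TZVP//B3LYP-D3(BJ)/ma-def2-SVP (with p functions on hydrogen) in a conductor-like polarizable continuum model of acetonitrile. Thermal terms are my next stop, and there I have a barrier of 13.9 kcal/mol in enthalpy above the separated molecules at ωB97M-V/def2-TZVP//B3LYP-D3(BJ)/ma-def2-SVP (with p functions on hydrogen) in a conductor-like polarizable continuum model of acetonitrile.

Now the free energy, the step I care about most. I begin with a barrier of 24.0 kcal/mol in free energy (harmonic, 1 atm) above the separated molecules at ωB97M-V/def2-TZVP//B3LYP-D3(BJ)/ma-def2-SVP (with p functions on hydrogen) in a conductor-like polarizable continuum model of acetonitrile. I change the standard state and get a barrier of 22.1 kcal/mol in free energy (harmonic, 1 M) above the separated molecules at ωB97M-V/def2-TZVP//B3LYP-D3(BJ)/ma-def2-SVP (with p functions on hydrogen) in a conductor-like polarizable continuum model of acetonitrile. I go back and treat the low modes differently, which gives a barrier of 25.8 kcal/mol in free energy (low modes after Grimme, 1 atm) above the separated molecules at ωB97M-V/def2-TZVP//B3LYP-D3(BJ)/ma-def2-SVP (with p functions on hydrogen) in a conductor-like polarizable continuum model of acetonitrile. I change the standard state once more and reach a barrier of 23.9 kcal/mol in free energy (low modes after Grimme, 1 M) above the separated molecules at ωB97M-V/def2-TZVP//B3LYP-D3(BJ)/ma-def2-SVP (with p functions on hydrogen) in a conductor-like polarizable continuum model of acetonitrile.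

Next I move the zero. The two partners also form a complex at the reactant end of the path, and that minimum is a starting point of its own. From there the calculation has a barrier of 15.1 kcal/mol in electronic energy above the complex of the two partners at ωB97M-V/def2-TZVP//B3LYP-D3(BJ)/ma-def2-SVP (with p functions on hydrogen) in a conductor-like polarizable continuum model of acetonitrile. The same minimum serves for the free energy, where I find a barrier of 16.4 kcal/mol in free energy (low modes after Grimme, 1 M) above the complex of the two partners at ωB97M-V/def2-TZVP//B3LYP-D3(BJ)/ma-def2-SVP (with p functions on hydrogen) in a conductor-like polarizable continuum model of acetonitrile. How far apart do the two zeros lie? Counted from the complex of the two partners the barrier in electronic energy at B3LYP-D3(BJ)/ma-def2-SVP (with p functions on hydrogen) in a conductor-like polarizable continuum model of acetonitrile is 2.5 kcal/mol higher than counted from the separated molecules. The depth of the complex is no sharp number here: in a double-zeta basis close partners borrow each other's basis functions, and that lowers both the complex and the transition state by a few kcal/mol against the separated molecules.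

Now I follow the step to where it leads. The step reaches a reaction energy of -19.5 kcal/mol in electronic energy between the separate, relaxed molecules of the two sides at ωB97M-V/def2-TZVP//B3LYP-D3(BJ)/ma-def2-SVP (with p functions on hydrogen) in a conductor-like polarizable continuum model of acetonitrile. The blind forecast of -12.0 kcal/mol for the reaction energy in electronic energy between the separate, relaxed molecules of the two sides at ωB97M-V/def2-TZVP//B3LYP-D3(BJ)/ma-def2-SVP (with p functions on hydrogen) in a conductor-like polarizable continuum model of acetonitrile was 7.5 kcal/mol too high. The path spans a reaction energy of -22.6 kcal/mol in electronic energy between the minima at the two ends of the path at ωB97M-V/def2-TZVP//B3LYP-D3(BJ)/ma-def2-SVP (with p functions on hydrogen) in a conductor-like polarizable continuum model of acetonitrile. I also note a reaction energy of -26.4 kcal/mol in electronic energy between the minima at the two ends of the path at B3LYP-D3(BJ)/ma-def2-SVP (with p functions on hydrogen) in a conductor-like polarizable continuum model of acetonitrile.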